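`COC(=O)[C:9](C#N)=[N+:8]=[N-:2].FC(F)(F)[C:7]#[CH:1]`

The diazo carbon, C9, carries a methyl ester group and a cyano group and has no hydrogen, while the alkyne has a trifluoromethyl group on C7 and a hydrogen on C1: `COC(=O)[C:9](C#N)=[N+:8]=[N-:2].FC(F)(F)[C:7]#[CH:1]>>COC(=O)[C@:9]1(C#N)[N:8]=[N:2][C:7](C(F)(F)F)=[CH:1]1`. The step drawn here, read from left to right, is a 1,3-dipolar cycloaddition of a diazo compound to an alkyne.

The diazo compound on the left is an open chain of three atoms: C9 is double-bonded to N8, and N8 is double-bonded to N2, with a formal plus charge on N8 and a formal minus charge on N2. The second molecule on the left is a terminal alkyne, with C7 and C1 joined by a triple bond. The right side holds one molecule, `COC(=O)[C@@:9]1(C#N)[CH:1]=[C:7](C(F)(F)F)[N:2]=[N:8]1`, and it has no formal charges. Its ring has five atoms and runs C9, N8, N2, C7, C1 and back to C9, with one double bond between N8 and N2 and another between C1 and C7.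

Two bonds form. C9-C1 is a new bond, joining the diazo carbon to the alkyne carbon that bears the hydrogen. N2-C7 is a new bond, joining the end nitrogen to the alkyne carbon that bears the trifluoromethyl group. No pair of bonded atoms comes apart in this step. C9-N8 drops to a single bond, and C1-C7 goes from a triple bond on the left to a double bond on the right.

In the product, C9 has four single bonds, to the ester carbon, the cyano carbon, N8 and C1. These are four different neighbours, and the product is drawn as one of its two mirror forms. N2, which has one neighbour on the left, has two on the right: N8 and C7. C1 has three neighbours in the product: C7, C9 and its hydrogen. C7 also has three: N2, C1 and the carbon of the trifluoromethyl group.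

Each reaction energy is taken between the separate, relaxed molecules of the two sides; the comparison is of electronic energies in the gas phase; one set of geometries, optimised at B3LYP-D3(BJ)/def2-SVP, serves both levels. The reaction energy of this step is -41.0 kcal/mol at B3LYP-D3(BJ)/def2-SVP, -34.9 kcal/mol at B3LYP-D3(BJ)/def2-TZVP: a shift of +6.1 kcal/mol. Among the 479 steps counted for this class, the shift has its median at +5.4 kcal/mol; +4.5 kcal/mol to +7.5 kcal/mol holds eight of ten; among those counted, this step lies inside that span. On a further step of the class, add 5.4 kcal/mol to the value at B3LYP-D3(BJ)/def2-SVP, and the result estimates that step's reaction energy at B3LYP-D3(BJ)/def2-TZVP, with a margin of 2.1 kcal/mol (how far that span reaches from its median); that margin is on the change of level alone. On this step: -41.0 kcal/mol plus 5.4 kcal/mol gives -35.6 kcal/mol, where B3LYP-D3(BJ)/def2-TZVP gives -34.9 kcal/mol; the two values lie 0.7 kcal/mol apart, inside the margin.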